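`C[C:6](=[O:5])[N:3](C)[Si:4](C)(C)c1cccnc1`

Si4-O5 is the bond you have to make and Si4-N3 is the bond you have to break, and here they are in the reaction as drawn: `C[C:6](=[O:5])[N:3](C)[Si:4](C)(C)c1cccnc1>>C/[C:6]([O:5][Si:4](C)(C)c1cccnc1)=[N:3]\C`. As drawn, from left to right, this step is a 1,3-shift of a silyl group from nitrogen to oxygen. What do you have on the left? An amide: C6 carries a methyl group, a double bond to O5 and a single bond to N3. And N3? It has three partners, namely C6, a methyl group and Si4, and it bears no hydrogen. Si4 has four partners: N3, two methyl groups and a carbon of a pyridine ring. That ring carbon is separated from the ring nitrogen by one ring carbon. What do you have on the right? A silyl imidate. You now find O5 with two single bonds, one to C6 and one to Si4, while N3 has two partners, C6 and its methyl group. The four partners of Si4 are O5, the two methyl groups and the ring carbon. What happens between C6 and its two neighbours from the amide group? N3-C6 rises to a double bond, and C6-O5 drops to a single bond.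

All energies are electronic energies in the gas phase; each reaction energy is taken between the reactant and the product, each at its lowest located minimum; both levels are run on one set of geometries, from B3LYP-D3(BJ)/def2-SVP. For this step the calculation gives a reaction energy of 2.4 kcal/mol at B3LYP/def2-SVP and of 4.2 kcal/mol at B3LYP-D3(BJ)/def2-SVP; that is a shift of +1.8 kcal/mol. Within the class, over 201 counted steps, the median shift is +1.9 kcal/mol, with eight of ten between +1.0 kcal/mol and +3.6 kcal/mol; among those counted, this step lies inside that span. Given a further step of the class, its reaction energy at B3LYP/def2-SVP plus 1.9 kcal/mol stands for the one at B3LYP-D3(BJ)/def2-SVP, usually to within 1.7 kcal/mol, as far as that span reaches from the median; what the margin covers is the shift's spread among the counted steps, not the error of either level; in this class the margin exceeds half of the median shift (1.7 kcal/mol against 1.9 kcal/mol): eight of ten counted steps shift the same way, by anything from +1.0 kcal/mol to +3.6 kcal/mol, so the rule gives the direction rather than the size. For this step the rule yields 2.4 kcal/mol plus 1.9 kcal/mol, that is 4.3 kcal/mol; the calculation at B3LYP-D3(BJ)/def2-SVP has 4.2 kcal/mol, a gap of 0.1 kcal/mol, inside the margin; the rule aside, 1.8 kcal/mol separates the value at B3LYP/def2-SVP from the value at B3LYP-D3(BJ)/def2-SVP.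

How often such an estimate holds was counted on some computed cases of the class; for further cases it may hold less often.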